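Let me read the drawing before anything else. I take this molecule as my model: `C[C:1](C)(/[CH:7]=[CH:6]/c1ccc(C(F)(F)F)cc1)[O:8][C:4]#[N:3]`. C1 carries two methyl groups and the oxygen O8. C1 also holds C7, and C7 is double-bonded to C6. C6 bears the aryl ring and one hydrogen. O8 leads on to C4, and C4 is triple-bonded to N3. I have a tertiary carbon with the oxygen chain on one side and an aryl-capped alkene on the other.

Now the change itself: `C[C:1](C)(/[CH:7]=[CH:6]/c1ccc(C(F)(F)F)cc1)[O:8][C:4]#[N:3]>>C[C:1](C)=[CH:7][C@H:6](c1ccc(C(F)(F)F)cc1)[N:3]=[C:4]=[O:8]`. N3-C6 forms. O8-C1 breaks. C7-C6 drops to a single bond. C1-C7 rises to a double bond. C4-O8 rises to a double bond, and N3-C4 drops to a double bond. I walk round the reacting atoms: O8, C4, N3, C6, C7, C1. That closes a ring of six atoms at the transition state.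

All four members do this same thing under the same labels. Only the group on C6 differs. Here are the other three: `C[C:1](C)(/[CH:7]=[CH:6]/c1c(F)c(F)c(F)c(F)c1F)[O:8][C:4]#[N:3]`, `C[C:1](C)(/[CH:7]=[CH:6]/c1cccc([N+](=O)[O-])c1)[O:8][C:4]#[N:3]`, `C[C:1](C)(/[CH:7]=[CH:6]/c1cccc(C#N)c1)[O:8][C:4]#[N:3]`. In every member an aryl ring sits directly on C6, a reacting atom. The variation itself lies outside the ring of six atoms. I sort the members by where the substituents stand on the aryl ring. The 4-(trifluoromethyl)phenyl member carries one group at the para position, opposite the bond to C6. The pentafluorophenyl member stands alone, with fluorine on all five remaining ring carbons, two of them beside the bond to C6. The 3-nitrophenyl and 3-cyanophenyl members pair up, each with one group at a meta position.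

What would one expect from these structures? The forecaster pictured a cation-like allylic fragment over C1, C7 and C6 at the transition state. It reasoned that anything pulling electron density out of that fragment would raise the barrier. The forecaster argued that all four aryl groups would withdraw, and it judged that the question would be how strongly each would pull on C6. The forecaster expected that the 3-nitrophenyl member would have the highest barrier, and it reasoned that the nitro group would be the strongest withdrawing group even from the meta position. The forecaster thought that five fluorines would deplete the pentafluorophenyl ring strongly. It reasoned that the two fluorines beside the bond to C6 would twist the ring and soften the penalty. The forecaster judged that this member would sit just below the 3-nitrophenyl member. The forecaster expected that the 3-cyanophenyl member would come next down, with a moderate pull. The forecaster expected that the 4-(trifluoromethyl)phenyl member would withdraw the least and have the lowest barrier.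

Now I need energies. Here the level is ωB97M-V/def2-TZVP//B3LYP-D3(BJ)/def2-SVP in the gas phase, energies are told in electronic energy and a barrier is measured from the minimum at the reactant end of the path, save where something else is named. I want the heights of all four barriers in one line. The blind forecast that the barriers would rise in the order the 4-(trifluoromethyl)phenyl member, the 3-cyanophenyl member, the pentafluorophenyl member and the 3-nitrophenyl member stays open: the calculation does not settle it: in rising order of the barrier in electronic energy above the minimum at the reactant end of the path at ωB97M-V/def2-TZVP//B3LYP-D3(BJ)/def2-SVP in the gas phase: the 3-nitrophenyl member, 14.9 kcal/mol, and the 3-cyanophenyl member, 15.0 kcal/mol, and the 4-(trifluoromethyl)phenyl member, 15.3 kcal/mol, and the pentafluorophenyl member, 15.7 kcal/mol, about the same. For the width of the series I note a range of 0.8 kcal/mol between the lowest and the highest value of the barrier in electronic energy above the minimum at the reactant end of the path at ωB97M-V/def2-TZVP//B3LYP-D3(BJ)/def2-SVP in the gas phase in the series. I check the energies of the optimised geometries too, and there I find a range of 0.5 kcal/mol between the lowest and the highest value of the barrier in electronic energy above the minimum at the reactant end of the path at B3LYP-D3(BJ)/def2-SVP in the gas phase in the series.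

What else changes from member to member? I take the reaction energy. In rising order of the reaction energy in electronic energy between the minima at the two ends of the path at ωB97M-V/def2-TZVP//B3LYP-D3(BJ)/def2-SVP in the gas phase: the 3-nitrophenyl member, -21.4 kcal/mol, and the 3-cyanophenyl member, -21.3 kcal/mol, and the 4-(trifluoromethyl)phenyl member, -21.1 kcal/mol, and the pentafluorophenyl member, -20.6 kcal/mol, about the same.

Next I look at the two drawn bonds in the saddle-point geometry. The optimised structures show lengths of 2.57 Å for N3-C6 and 2.19 Å for O8-C1 at the transition state of the 4-(trifluoromethyl)phenyl member, and lengths of 2.56 Å for N3-C6 and 2.17 Å for O8-C1 at the transition state of the pentafluorophenyl member. Beside them I put lengths of 2.57 Å for N3-C6 and 2.18 Å for O8-C1 at the transition state of the 3-nitrophenyl member, and lengths of 2.56 Å for N3-C6 and 2.19 Å for O8-C1 at the transition state of the 3-cyanophenyl member.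

Lengths alone leave me short of a measure of progress. The bond orders are of Wiberg's kind, in the IAO basis, at B3LYP-D3(BJ)/def2-SVP. How far has each bond come? N3-C6 has covered 13% of the way to its product bond order at the transition state of the 4-(trifluoromethyl)phenyl member, and O8-C1 has covered 71% of the way to its product bond order. In the next member, N3-C6 has covered 13% of the way to its product bond order at the transition state of the pentafluorophenyl member, and O8-C1 has covered 70% of the way to its product bond order. N3-C6 has covered 13% of the way to its product bond order at the transition state of the 3-nitrophenyl member, and O8-C1 has covered 71% of the way to its product bond order. N3-C6 has covered 14% of the way to its product bond order at the transition state of the 3-cyanophenyl member, and O8-C1 has covered 71% of the way to its product bond order. Where on the path does the saddle point sit? The transition state is central in all four members.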